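We have two bonds to make in `C=C/[CH:4]=[N+:1](/C)[O-:7].CCOC(=O)C[C:6]#[CH:5]>>C=C[C@@H:4]1[N:1](C)[O:7][CH:5]=[C:6]1CC(=O)OCC`: C4-C6 and O7-C5, and nothing is drawn as broken outright. Let us walk around the drawing. On the left, C4 carries the vinyl group and is double-bonded to N1, and N1 carries the methyl group and O7. In the partner, C5 is the terminal carbon of the triple bond, and C6 carries the side chain with the ester group. The step drawn here, read from left to right, is a 1,3-dipolar cycloaddition of a nitrone to an alkyne.

On the right, C4-N1 has dropped to a single bond, and C6-C5 is drawn as a double bond. The atoms C4, N1, O7, C5 and C6 now make a five-membered ring, with the vinyl group still on C4 and the side chain still on C6. At the saddle point, the reacting atoms form a ring of five atoms.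

Let us be clear where the structures come from. The saddle point and the minima on both sides are optimised at B3LYP-D3(BJ)/def2-SVP, and each of the other levels is a single point on those structures. Now we need a convention for the energies: unless something else is named, an energy here is an electronic energy at B3LYP-D3(BJ)/def2-SVP in the gas phase and a barrier is counted from the separated molecules.

Three questions go on the board. What does a new basis set do to this barrier when we keep the functional? What does a new functional do when we keep the basis set? And what happens when both change?

We take the first case, with the functional kept. With B3LYP-D3(BJ)/def2-SVP as the reference, B3LYP-D3(BJ)/def2-TZVP//B3LYP-D3(BJ)/def2-SVP gives a barrier, counted from the separated molecules, that is 5.8 kcal/mol higher, in electronic energy in the gas phase. Now we swap the functional and stay on the original basis set. With B3LYP-D3(BJ)/def2-SVP as the reference, PBE0-D3(BJ)/def2-SVP//B3LYP-D3(BJ)/def2-SVP gives a barrier, counted from the separated molecules, that is 1.5 kcal/mol lower, in electronic energy in the gas phase. Then we change both at once. With B3LYP-D3(BJ)/def2-SVP as the reference, ωB97X-D/def2-TZVP//B3LYP-D3(BJ)/def2-SVP gives a barrier, counted from the separated molecules, that is 7.7 kcal/mol higher, in electronic energy in the gas phase.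

With the shifts on the board, we write the barriers themselves beside them, in the same order. Keeping the structures of the saddle point and of the minima on both sides as B3LYP-D3(BJ)/def2-SVP gave them, the barrier in electronic energy above the separated molecules in the gas phase is 7.4 kcal/mol at B3LYP-D3(BJ)/def2-SVP, 13.2 kcal/mol at B3LYP-D3(BJ)/def2-TZVP, 5.9 kcal/mol at PBE0-D3(BJ)/def2-SVP and 15.1 kcal/mol at ωB97X-D/def2-TZVP.

One more question remains for the same structures: where does the ring product lie relative to the two starting molecules? We begin with a -45.2 kcal/mol reaction energy in electronic energy between the separate, relaxed molecules of the two sides at B3LYP-D3(BJ)/def2-SVP in the gas phase. Beside it we write a -37.7 kcal/mol reaction energy in electronic energy between the separate, relaxed molecules of the two sides at B3LYP-D3(BJ)/def2-TZVP//B3LYP-D3(BJ)/def2-SVP in the gas phase. The next line on the board carries a -52.4 kcal/mol reaction energy in electronic energy between the separate, relaxed molecules of the two sides at PBE0-D3(BJ)/def2-SVP//B3LYP-D3(BJ)/def2-SVP in the gas phase. The fourth line carries a -44.6 kcal/mol reaction energy in electronic energy between the separate, relaxed molecules of the two sides at ωB97X-D/def2-TZVP//B3LYP-D3(BJ)/def2-SVP in the gas phase.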